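I start with what the forecaster had. It had the drawn structures, the bonds that change, the level, the medium and the question. It had no number from the calculation. So I begin where it began, with the reaction as drawn: `FC(F)[C:3]#[N+:6][S-:7].c1coc([C:8]2=[CH:9]CCC2)n1>>FC(F)[C:3]1=[N:6][S:7][C@:8]2(c3ncco3)CCC[C@H:9]12`.

The step drawn here, read from left to right, is a 1,3-dipolar cycloaddition of a nitrile sulfide to an alkene.

Partner A is `FC(F)[C:3]#[N+:6][S-:7]`, which bears C3, N6 and S7, and partner B is `[CH:9]1=[C:8](c2ncco2)CCC1`, which bears C8 and C9.

I commit to the drawing before anything else. C3 carries the difluoromethyl group and is triply bonded to N6. N6 bears S7. As drawn, N6 has the formal positive charge and S7 the formal negative one. C8 and C9 are the two alkene carbons. C8 carries the oxazolyl group, and C9 carries one hydrogen. On the right, C3-C9 forms and S7-C8 forms. A new ring closes through C3, N6, S7, C8 and C9. C3-N6 is drawn triple on the left and double on the right, and C9-C8 drops to a single bond. The difluoromethyl group stays on C3, and the oxazolyl group stays on C8.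

Now I follow the forecaster. The forecaster reasoned that C9, a bare methine, would be easy to approach. It reasoned that C8 would be the harder end to reach, with its oxazolyl group and two ring carbons. It thought the difluoromethyl group would make C3 electrophilic. The forecaster expected C3-C9 to lead and to be the shorter forming bond at the transition state. It argued that sulfur would reach toward C8 from farther away, with its larger radius and a lag in that bond. The forecaster expected S7-C8 to stay noticeably longer.

Next, the barrier. The forecaster judged the nitrile sulfide to be a high-energy dipole that should be consumed readily. It expected a favourable orbital match between an electron-poor dipole and a conjugated alkene. It expected a cost from the trisubstituted alkene and from the quaternary centre forming at C8. The forecaster concluded that these pulls should balance out in the barrier. It inferred that the transition state would be early, with both forming bonds still long.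

Now I turn to the calculation. Energies come next, and for them the level is ωB97M-V/def2-TZVP//B3LYP-D3(BJ)/def2-SVP in the gas phase and the energies are given in electronic energy, unless something else is named; a barrier is counted from the separated molecules. I take the two ends of the step at once: they come with a -59.3 kcal/mol reaction energy in electronic energy between the separate, relaxed molecules of the two sides at ωB97M-V/def2-TZVP//B3LYP-D3(BJ)/def2-SVP in the gas phase. How high is the climb between them? The calculation gives a 4.3 kcal/mol barrier in electronic energy above the separated molecules at ωB97M-V/def2-TZVP//B3LYP-D3(BJ)/def2-SVP in the gas phase. The blind forecast of 15.0 kcal/mol for the barrier in electronic energy above the separated molecules at ωB97M-V/def2-TZVP//B3LYP-D3(BJ)/def2-SVP in the gas phase lies 10.7 kcal/mol over the calculated value.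

What does reshaping each partner cost? The electronic distortion energy of partner B at B3LYP-D3(BJ)/def2-SVP in the gas phase, 4.1 kcal/mol, is smaller than that of partner A, 9.6 kcal/mol. I also note an electronic interaction energy of -16.6 kcal/mol between the two distorted partners at the transition state at B3LYP-D3(BJ)/def2-SVP in the gas phase.

Now the geometry. The saddle point carries a single imaginary frequency of 308i cm-1. I take the carbon end of the new ring. The optimised structure has a C3-C9 distance of 2.21 Å at the transition state. The forecast of 2.15 Å for C3-C9 is 0.06 Å shorter than the calculated value and counts as a hit. The path ends with a C3-C9 distance of 1.51 Å at the product end of the path.

I move to the sulfur end. That same saddle point has an S7-C8 distance of 3.13 Å at the transition state. The forecast of 2.55 Å for S7-C8 is 0.58 Å shorter than the calculated value. The path ends with an S7-C8 distance of 1.90 Å at the product end of the path.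

How far have the bonds come? Charges are IAO charges and bond orders are Wiberg bond orders in the IAO basis, at B3LYP-D3(BJ)/def2-SVP. The new bonds appear as C3-C9 with a bond order of 0.27 at the transition state and S7-C8 with a bond order of 0.13. The two bonds that were there from the start appear as C3-N6 with a bond order of 2.16 and C9-C8 with a bond order of 1.54. I put the progress in plain terms next. C3-C9 has made 27% of its change in bond order, and S7-C8 has made 15% of its change in bond order. The imaginary mode divides up like this: C3-C9 makes up 87% of the stretching of the two forming bonds in the imaginary mode, and S7-C8 makes up 13% of the stretching of the two forming bonds in the imaginary mode. The structure also has a synchronicity of 0.70 at the transition state. The two forming bonds have made 21% of their change in bond order on average at the transition state. On the position of the saddle point along the path, the blind forecast that the transition state would be early holds: the transition state is early.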